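Which groups sit on or next to the reacting atoms of this step, `O[CH2:2][CH2:6][OH:4].[H]/[N:9]=[CH:8]\NO>>ON[CH:8]([NH2:9])[CH2:2]O.[O:4]=[CH2:6]`? The first molecule, `O[CH2:2][CH2:6][OH:4]`, is ethylene glycol: a chain of two methylene carbons, C2 and C6, each bearing a hydroxyl group. The hydroxyl oxygen on C6 is O4, and its hydrogen is H4. The hydroxyl group on C2 stands outside the bonds that change. The second molecule, `[H]/[N:9]=[CH:8]\NO`, has a carbon-nitrogen double bond, C8-N9. N9 bears one hydrogen. C8 bears one hydrogen and a hydroxyamino group, joined to C8 through its nitrogen. By its class are meant the steps of two public data sets, computed anew, that share its pattern of bonds formed, broken and changed in order between the same elements.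

Which bonds change? Two bonds form and two break. C2-C6, the bond between the two methylene carbons of the glycol, breaks, and C2 finds a new partner in C8, where C2-C8 forms. H4 leaves O4, so O4-H4 breaks, and H4 passes to N9, where H4-N9 forms. C6-O4 rises to a double bond, and C8-N9 drops to a single bond.

What do the reacting atoms make at the saddle point? They form a ring of six atoms, running C2, C6, O4, H4, N9, C8 and back to C2.

What is new in the products? One of them is formaldehyde, `[CH2:6]=[O:4]`, in which C6 keeps its two hydrogens and O4 is the carbonyl oxygen. In the other, `[NH2:9][CH:8]([CH2:2]O)NO`, C8 keeps its hydrogen and its hydroxyamino group and now also bears an amino group, built on N9, and a hydroxymethyl group, built on C2.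

Electronic energies in the gas phase, barriers from the separated molecules; both levels on geometries from B3LYP-D3(BJ)/def2-SVP. 62.3 kcal/mol at M06-2X/def2-TZVP, 62.6 kcal/mol at ωB97M-V/def2-TZVP: this step's barrier moves by +0.3 kcal/mol between the two. Eight of ten of the 130 steps of its class computed alike show a move between -0.6 kcal/mol and +1.4 kcal/mol, with a median of +0.6 kcal/mol: this step lies inside that span. A next step of this class computed alike: its barrier at M06-2X/def2-TZVP plus the class's median, give or take 1.2 kcal/mol, is what to expect at ωB97M-V/def2-TZVP: it held in eight of ten or more of these steps. For this step the sum is 62.9 kcal/mol and the barrier at ωB97M-V/def2-TZVP 62.6 kcal/mol: 0.3 kcal/mol apart, within the allowance; with nothing added the two barriers lie 0.3 kcal/mol apart; this step is itself among the 130 steps counted.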